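`[CH2:1]=[N+:9]=[N-:3].COC(=O)C[C:6]#[CH:2]`

The ring in which the bonds change has five atoms: C1, N9 and N3 of `[CH2:1]=[N+:9]=[N-:3]`, and C2 and C6 of `COC(=O)C[C:6]#[CH:2]`. The chain C1, N9, N3 has two hydrogens on C1, the positive formal charge on the central N9 and the negative formal charge on N3. The other molecule has a triple bond between C2 and C6. C2 carries one hydrogen, and C6 carries the methylene group that leads to the ester group. The two ends of the chain, C1 and N3, must each bond to one carbon of the triple bond, and there are two ways to pair them.

Which bonds does each pairing make? On the substituted carbon at nitrogen path the reaction runs as `[CH2:1]=[N+:9]=[N-:3].COC(=O)C[C:6]#[CH:2]>>COC(=O)C[C:6]1=[CH:2][CH2:1][N:9]=[N:3]1`: C1-C2 and N3-C6 form, and the side chain ends up on the ring carbon bonded to N3. On the substituted carbon at carbon path it runs as `[CH2:1]=[N+:9]=[N-:3].COC(=O)C[C:6]#[CH:2]>>COC(=O)C[C:6]1=[CH:2][N:3]=[N:9][CH2:1]1`: C1-C6 and N3-C2 form, and the side chain ends up on the ring carbon bonded to C1. On both paths C1-N9 drops to a single bond in the same step, and C2-C6, drawn as a triple bond in the reactant, is drawn as a double bond in the ring. Each product is a ring of five atoms holding one carbon-carbon double bond, one nitrogen-nitrogen double bond and the methylene carbon C1.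

Three things are open. What do the new bonds measure at each transition state? How high is each barrier? And what differs between the two transition states?

Start with the lengths. The optimised structures have 2.23 Å for C1-C2 and 2.39 Å for N3-C6 at the transition state of the substituted carbon at nitrogen path, and beside it 2.23 Å for C1-C6 and 2.35 Å for N3-C2 at the transition state of the substituted carbon at carbon path.

Where do these two structures stand on the way from the reactants to the ring? For what comes from here on, the bond orders are of Wiberg's kind, in the IAO basis and the charges are IAO charges, at B3LYP-D3(BJ)/def2-SVP. On the place of the saddle point along the way, the transition state is early in both paths.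

Both paths start from the same two molecules. How high does each barrier stand? Energies are given in electronic energy at ωB97M-V/def2-TZVP//B3LYP-D3(BJ)/def2-SVP in the gas phase and a barrier is counted from the separated molecules, unless something else is named. In the calculation, the barrier in electronic energy above the separated molecules at ωB97M-V/def2-TZVP//B3LYP-D3(BJ)/def2-SVP in the gas phase on the substituted carbon at carbon path, 16.2 kcal/mol, and that on the substituted carbon at nitrogen path, 16.1 kcal/mol, are about the same.

Can one of the two be named ahead of the other on these barriers? Set side by side, the barrier in electronic energy above the separated molecules at ωB97M-V/def2-TZVP//B3LYP-D3(BJ)/def2-SVP in the gas phase of the substituted carbon at nitrogen path and that of the substituted carbon at carbon path lie 0.1 kcal/mol apart, which counts as about the same. The substituted carbon at nitrogen path and the substituted carbon at carbon path lie too close to name a winner.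

What, then, can be compared at the two transition states? The ends of the chain give one answer: the two paths are about the same in the charge on C1 and the charge on N3, all at the transition state. The two carbons of the former triple bond remain, C2 with its hydrogen and C6 with its side chain. Their charges come to C2 with a charge of -0.24 e at the transition state of the substituted carbon at nitrogen path and C6 with a charge of -0.06 e. The other pairing gives C2 with a charge of -0.25 e at the transition state of the substituted carbon at carbon path and C6 with a charge of -0.06 e.

The products come next. Both rings are built from the same five atoms, with the side chain beside N3 in one and beside C1 in the other. Set against each other, the reaction energy in electronic energy between the separate, relaxed molecules of the two sides at ωB97M-V/def2-TZVP//B3LYP-D3(BJ)/def2-SVP in the gas phase on the substituted carbon at nitrogen path, -59.7 kcal/mol, is lower than that on the substituted carbon at carbon path, -58.3 kcal/mol.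

One more pair of barrier values can be laid beside the pair above: the barrier in electronic energy above the separated molecules at B3LYP-D3(BJ)/def2-SVP in the gas phase on the substituted carbon at carbon path, 12.1 kcal/mol, and that on the substituted carbon at nitrogen path, 13.0 kcal/mol, are about the same.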